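Across `C/[C:4](C1CC1)=[S+:3]\[O-:1].COC(=O)[CH:8]=[CH2:6]>>COC(=O)[C@H:8]1[C@:4](C)(C2CC2)[S:3][O:1][CH2:6]1` two bonds have to be made, C4-C8 and O1-C6, and no bond breaks outright. Of the bonds already present, C4-S3 drops to a single bond and C8-C6 drops to a single bond. The step drawn here, read from left to right, is a 1,3-dipolar cycloaddition of a sulfine (a thiocarbonyl oxide) to an alkene. The sulfine `C/[C:4](=[S+:3]\[O-:1])C1CC1` carries a methyl group and a cyclopropyl group on C4, which is joined by a double bond to S3. S3 bears a formal positive charge and holds O1, which bears a formal negative charge. O1 is drawn on the same side of the C4-S3 double bond as the methyl group, with the cyclopropyl group on the opposite side. The alkene `[CH2:6]=[CH:8]C(=O)OC` is methyl acrylate: C8 bears one hydrogen and the methyl ester group, and C6 is the methylene end. The labels fix the pairing: C4 meets C8, the carbon with the ester group, and O1 meets C6, the methylene end. S3 takes no new bond to the alkene. The sulfur-oxygen link is drawn as a single bond on both sides of the arrow, and the formal charges on S3 and O1 are gone from the product. New in `COC(=O)[C@@H:8]1[CH2:6][O:1][S:3][C@@:4]1(C)C1CC1` is a five-membered ring of C4, S3, O1, C6 and C8, in which C4 bears the methyl and cyclopropyl groups and C8 bears the ester group and one hydrogen. Both C4 and C8 are drawn as stereocentres with a defined configuration. The transition state of the step is exo, with the ester carbonyl group s-trans to the C8-C6 double bond, and the reacting atoms there form a ring of five atoms. The geometries come from B3LYP-D3(BJ)/def2-SVP; the barriers, electronic energies in the gas phase, count from the separated molecules. From B3LYP-D3(BJ)/def2-SVP to B3LYP-D3(BJ)/def2-TZVP this step's barrier goes from 8.9 kcal/mol to 18.7 kcal/mol: by +9.8 kcal/mol. The 423 steps of its class computed alike show +9.3 kcal/mol in the median for that change, eight of ten between +7.8 kcal/mol and +11.0 kcal/mol: this step lies inside that span. The barrier at B3LYP-D3(BJ)/def2-SVP with the class's median added came within 1.7 kcal/mol of the barrier at B3LYP-D3(BJ)/def2-TZVP in eight of ten or more of these steps: allow for as much on a next step of the class. On this step itself 8.9 kcal/mol with the median added gives 18.2 kcal/mol, 0.5 kcal/mol from the 18.7 kcal/mol at B3LYP-D3(BJ)/def2-TZVP: within that allowance.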